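`Fc1cccc([N+:1]([BH3-:3])=[CH2:4])c1`

The bond to be made is H3-C4 and the bond to be broken is B3-H3, in the reaction as drawn: `Fc1cccc([N+:1]([BH3-:3])=[CH2:4])c1>>Fc1cccc([N:1]([BH2:3])[CH3:4])c1`. The step drawn here, read from left to right, is a hydride shift from boron to carbon in the Lewis adduct of a borane and an imine. The step starts from the Lewis adduct of the borane and the imine, and the B-N bond stays; the saddle point and the path are computed here for that adduct alone, in the gas phase. The reactant is one molecule built around the nitrogen N1, which carries a formal positive charge and three substituents. These are the boron B3, the methylene carbon C4, joined to N1 by a double bond, and a phenyl ring with a fluorine meta to the ring carbon attached to N1. B3 carries a formal negative charge and three hydrogens, H3 among them. C4 carries two hydrogens. B3 and C4 have N1 as their common neighbour and share no bond with each other. Across the step, H3 passes from B3 to C4, and the C4-N1 bond drops to a single bond. In the product the formal charges are gone from N1 and B3, C4 is a methyl carbon bearing the former H3, and B3 bears two hydrogens. In the steps of this class one molecule passes through the saddle point; either barrier is a height above the reactant at its lowest located minimum; energies, harmonic frequencies and geometries are from B3LYP-D3(BJ)/def2-SVP, gas phase. Vibrations keep half a quantum each even at absolute zero: the zero-point energy; its change on the way to the saddle point goes into the barrier. This step's barrier: 26.2 kcal/mol in electronic energy, 24.8 kcal/mol with zero-point energy; the correction is -1.4 kcal/mol. The class is counted over 108 steps: their median correction is -1.4 kcal/mol, and four in five of them fall between -1.7 kcal/mol and -0.9 kcal/mol; the step told here lies inside that range. The electronic barrier of a further step, lowered by 1.4 kcal/mol, estimates the barrier with zero-point energy; the margin, 0.5 kcal/mol, was enough for at least four in five counted steps. For this step the median correction gives 24.8 kcal/mol, the computed barrier 24.8 kcal/mol: a gap of 0.0 kcal/mol, inside the margin.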